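How high is the barrier of this step, and how far does the number differ from one level of theory to the next?

Begin with the drawing, because it already tells you a good deal. Here is the step: `FC(F)(F)c1ccc([C@@H:3]([CH:4]=[CH2:8])[S:9][C:7]#[N:5])cc1>>FC(F)(F)c1ccc(/[CH:3]=[CH:4]\[CH2:8][N:5]=[C:7]=[S:9])cc1`. On the left, C3 carries a hydrogen, sulfur S9, the alkene carbon C4 and a benzene ring with a trifluoromethyl group in the para position. C4 is doubly bonded to the terminal methylene carbon C8. S9 bears the cyano group, in which C7 is triply bonded to N5. Now read the right side. N5 sits on C8, and C3 has parted from S9. So N5-C8 forms and S9-C3 breaks. C3-C4 rises to a double bond, C4-C8 drops to a single bond, C7-N5 drops to a double bond, and C7-S9 rises to a double bond.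

The step drawn here, read from left to right, is a [3,3]-sigmatropic rearrangement of an allylic cyanate or thiocyanate to an isocyanate or isothiocyanate.

At the saddle point, the reacting atoms form a ring of six atoms. That saddle point and the minima on both sides were optimised at B3LYP-D3(BJ)/def2-SVP, and each other level you will meet is a single point on those structures. Three questions are open. How high is the barrier at the level of the optimisation? What is the energy difference between the two ends? What do the other levels give for the same structures?

The level is B3LYP-D3(BJ)/def2-SVP in the gas phase and the energies are given in electronic energy, unless something else is named; a barrier is counted from the minimum at the reactant end of the path. On that footing, the step has a barrier of 15.3 kcal/mol at B3LYP-D3(BJ)/def2-SVP in the gas phase, in electronic energy, above the minimum at the reactant end of the path. Its two ends are separated by a -15.1 kcal/mol reaction energy at B3LYP-D3(BJ)/def2-SVP in the gas phase, in electronic energy, between the minima at the two ends of the path.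

Let us change the basis set alone and keep the functional. The step now shows a barrier of 16.2 kcal/mol at B3LYP-D3(BJ)/def2-TZVP//B3LYP-D3(BJ)/def2-SVP in the gas phase, in electronic energy, above the minimum at the reactant end of the path. Beside it stands a -10.5 kcal/mol reaction energy at B3LYP-D3(BJ)/def2-TZVP//B3LYP-D3(BJ)/def2-SVP in the gas phase, in electronic energy, between the minima at the two ends of the path. From B3LYP-D3(BJ)/def2-SVP to B3LYP-D3(BJ)/def2-TZVP//B3LYP-D3(BJ)/def2-SVP the barrier, counted from the minimum at the reactant end of the path, moves by 0.9 kcal/mol, which counts as about the same; both barriers are in electronic energy in the gas phase.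

Next, keep that basis set and take another functional, which yields a barrier of 20.1 kcal/mol at PBE0-D3(BJ)/def2-TZVP//B3LYP-D3(BJ)/def2-SVP in the gas phase, in electronic energy, above the minimum at the reactant end of the path. The two ends now have a -11.8 kcal/mol reaction energy at PBE0-D3(BJ)/def2-TZVP//B3LYP-D3(BJ)/def2-SVP in the gas phase, in electronic energy, between the minima at the two ends of the path. From B3LYP-D3(BJ)/def2-SVP to PBE0-D3(BJ)/def2-TZVP//B3LYP-D3(BJ)/def2-SVP the barrier, counted from the minimum at the reactant end of the path, rises by 4.8 kcal/mol; both barriers are in electronic energy in the gas phase.

A third functional with that basis set brings a barrier of 24.5 kcal/mol at M06-2X/def2-TZVP//B3LYP-D3(BJ)/def2-SVP in the gas phase, in electronic energy, above the minimum at the reactant end of the path. For the whole step it brings a -8.9 kcal/mol reaction energy at M06-2X/def2-TZVP//B3LYP-D3(BJ)/def2-SVP in the gas phase, in electronic energy, between the minima at the two ends of the path. From B3LYP-D3(BJ)/def2-SVP to M06-2X/def2-TZVP//B3LYP-D3(BJ)/def2-SVP the barrier, counted from the minimum at the reactant end of the path, rises by 9.2 kcal/mol; both barriers are in electronic energy in the gas phase.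

The fourth functional on that basis set has a barrier of 25.7 kcal/mol at ωB97M-V/def2-TZVP//B3LYP-D3(BJ)/def2-SVP in the gas phase, in electronic energy, above the minimum at the reactant end of the path. Its figure for the two ends is a -6.4 kcal/mol reaction energy at ωB97M-V/def2-TZVP//B3LYP-D3(BJ)/def2-SVP in the gas phase, in electronic energy, between the minima at the two ends of the path. From B3LYP-D3(BJ)/def2-SVP to ωB97M-V/def2-TZVP//B3LYP-D3(BJ)/def2-SVP the barrier, counted from the minimum at the reactant end of the path, rises by 10.4 kcal/mol; both barriers are in electronic energy in the gas phase.

One level remains, and it returns to the basis set of the optimisation. There the calculation arrives at a barrier of 23.9 kcal/mol at ωB97X-D/def2-SVP//B3LYP-D3(BJ)/def2-SVP in the gas phase, in electronic energy, above the minimum at the reactant end of the path. The ends of the path come out with a -15.2 kcal/mol reaction energy at ωB97X-D/def2-SVP//B3LYP-D3(BJ)/def2-SVP in the gas phase, in electronic energy, between the minima at the two ends of the path. From B3LYP-D3(BJ)/def2-SVP to ωB97X-D/def2-SVP//B3LYP-D3(BJ)/def2-SVP the barrier, counted from the minimum at the reactant end of the path, rises by 8.6 kcal/mol; both barriers are in electronic energy in the gas phase.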